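How high is the barrier in this step, and how close can someone come from the structures alone?

Let us begin with the forecaster, who could see the structures and the bonds that change, and who could see no number of the calculation. The step as drawn is `O=c1[nH]c(=O)n([C@@H]2O[C@@H](C[C@H]([C@H]2O)O)[C@H](NC([C@@H](N)CCSC)=O)[C@@](OCC(F)(F)F)([NH2+:1]CCC)[O-:9])cc1.c1c[c:8](=[O:7])[nH:4]cc1>>c1cn(c(=O)[nH]c1=O)[C@H]1[C@H](O)[C@H](O)C[C@@H]([C@H](NC(=O)[C@@H](N)CCSC)[C@]([NH:1]CCC)(OCC(F)(F)F)[OH:9])O1.c1[c:8]([n:4]ccc1)[OH:7]`. On the left, N1 carries H1 and a positive charge, and O9 carries a negative charge; both atoms are bonded to the same carbon. In the pyridone, H4 sits on N4, and O7 is double-bonded to C8. On the right, the former H4 sits on O9 and the former H1 sits on O7. Two bonds form, O9-H4 and H1-O7, and two break, N1-H1 and N4-H4. In kind, the step is a proton relay through 2-pyridone which converts a zwitterionic tetrahedral adduct into the neutral one.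

From these structures the forecaster reasoned that the substrate should be a very high-energy form in the gas phase. It reasoned that the oxyanion should be a strong base and that the ammonium should be a good acid next to it. The forecaster concluded that neutralising the charges should make the step strongly downhill. The barrier would then be mainly the cost of squeezing the two molecules into a tight ring and moving the protons a short distance. The forecaster argued that zero-point and thermal effects should lower such a barrier further. For the lengths, it expected the oxyanion to pull hard on H4. The forecaster pictured H4 near the middle at the transition state, with O9-H4 slightly longer than N4-H4.

Now to the calculation: gas-phase free energy (298 K and 1 atm, Grimme's treatment of low modes) is meant, counted from the starting minimum; at the start of the path the molecules form one complex. Energies and geometries were taken from OrbMol v2 (a neural network potential).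

Take the energies next. This step has a reaction energy of -2.4 kcal/mol, from the first minimum to the last, where the products stay together as one complex. The climb comes out as a 1.1 kcal/mol barrier. The blind guess of 3.0 kcal/mol for the barrier turned out 1.9 kcal/mol too high. Just one starting conformer and arrangement of the partners was followed.

Now look at the proton that leaves the pyridone. The computation yields N4-H4 measuring 1.05 Å at the start of the path and N4-H4 measuring 1.35 Å in the transition state. The forecast of 1.20 Å for N4-H4 ended up 0.15 Å too short.

The substrate gives up its proton on the other side of the ring. Here the optimised structures have N1-H1 of length 1.04 Å at the reactant end of the path and N1-H1 measuring 1.10 Å in the transition state. N4-H4 in the transition state, 1.35 Å, is longer than N1-H1, 1.10 Å. The same proton ends up on the oxygen of the pyridone, with H1-O7 at 1.47 Å at the transition state and H1-O7 measuring 1.00 Å at the end of the path.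

Lengths are one measure, and bond orders are another. Wiberg bond orders were taken from GFN2-xTB. For the two bonds that break, the computed values are a bond order of 0.68 for N1-H1 in the transition structure and a bond order of 0.36 for N4-H4. For the two bonds that form, they are a bond order of 0.50 for O9-H4 and a bond order of 0.21 for H1-O7. The carbon-oxygen bond of the pyridone shows a bond order of 1.37 for O7-C8.

One length remains, the new bond between the oxyanion oxygen and the proton from the pyridone. The structures give O9-H4 measuring 0.99 Å at the path's end and O9-H4 measuring 1.15 Å in the transition structure. The forecast of 1.30 Å for O9-H4 turned out 0.15 Å too long. The potential approximates ωB97M-V/def2-TZVPD. To match DFT on like steps, the energy of the saddle point was lowered by three tenths of a kcal/mol. The drawing leaves out a hydrogen bond from a hydrogen on nitrogen of the substrate to a bridging oxygen of the substrate, present at the start.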